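In `FC(F)(F)[C:2]#[N+:8][O-:6].CO[C:7]1=[CH:5]CCC1=O>>CO[C@:7]12C(=O)CC[C@H:5]1[C:2](C(F)(F)F)=[N:8][O:6]2`, the bonds to be made are C2-C5 and O6-C7, and the bonds to be reduced in order are C2-N8 and C5-C7. The step drawn here, read from left to right, is a 1,3-dipolar cycloaddition of a nitrile oxide to an alkene.

The nitrile oxide carries a trifluoromethyl group on C2. C2 is triply bonded to N8, which bears a formal positive charge, and O6, singly bonded to N8, bears a formal negative charge. Its two reacting ends are C2 and O6, with N8 between them. The alkene is a cyclic enone whose ring is made up of C5, C7, the ketone carbon and two methylene groups. C5 and C7 share the double bond. C7 bears a methoxy group and is bonded to the ketone carbon; C5 bears one hydrogen and is bonded to a methylene group.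

In this step the carbon end of the nitrile oxide, C2, bonds to the alkene carbon that bears the hydrogen, C5, and its oxygen end, O6, bonds to the alkene carbon that bears the methoxy group, C7. C2-N8 drops to a double bond and C5-C7 drops to a single bond. No bond breaks outright. The ketone group, the methoxy group and the trifluoromethyl group keep their bonds as drawn.

The product holds a new ring of O6, N8, C2, C5 and C7, fused to the carbocycle along C5-C7. C7 now bears O6 beside its methoxy group, C5 bears C2 beside its hydrogen, and C2 bears the trifluoromethyl group and a double bond to N8. C5 and C7 are drawn as stereocentres.

Gas phase, electronic energies, barriers from the complex of the two partners; the geometries come from B3LYP-D3(BJ)/def2-SVP. The two molecules first bind to a complex that lies 6.5 kcal/mol below them at B3LYP-D3(BJ)/def2-SVP; from the separated molecules the saddle point stands at 1.7 kcal/mol: the barriers here count from the complex, where the climb starts. Keep basis-set superposition in mind: with a double-zeta basis, partners that sit close use each other's basis functions, so the complex and the saddle point both come out a few kcal/mol too low relative to the separated molecules. Between B3LYP-D3(BJ)/def2-SVP and B3LYP-D3(BJ)/def2-TZVP this step's barrier moves by +1.0 kcal/mol: from 8.2 kcal/mol to 9.2 kcal/mol. The class's own record, 1,474 steps computed alike: a median move of +0.7 kcal/mol, eight of ten from +0.1 kcal/mol to +1.2 kcal/mol: this step lies inside that span. A next step of this class computed alike: its barrier at B3LYP-D3(BJ)/def2-SVP plus the class's median, give or take 0.6 kcal/mol, is what to expect at B3LYP-D3(BJ)/def2-TZVP: it held in eight of ten or more of these steps. For this step too the sum came within the allowance: 8.9 kcal/mol, 0.3 kcal/mol from its barrier at B3LYP-D3(BJ)/def2-TZVP; with nothing added the two barriers lie 1.0 kcal/mol apart; this step is one of the 1,474 steps counted.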